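In `[CH3:3][OH:5].C/[N:4]=[CH:7]/c1ccncc1>>[CH2:3]=[O:5].C[NH:4][CH2:7]c1ccncc1` the bonds to make are H3-C7 and H5-N4, and the bonds to break are H3-C3 and O5-H5. The step drawn here, read from left to right, is an uncatalysed transfer of two hydrogens from an alcohol to an imine.

The alcohol is methanol, `[CH3:3][OH:5]`. Its carbon, C3, carries O5 and three hydrogens, and H3 is one of those three. O5 carries C3 and H5. The imine is `C/[N:4]=[CH:7]/c1ccncc1`, with its double bond between C7 and N4. N4 carries a methyl group and has no hydrogen on it. C7 carries one hydrogen and a pyridine ring. That ring has six atoms, one of them a ring nitrogen, and it is attached through the ring carbon opposite that nitrogen.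

Now read across the arrow, as you would with any transfer on a reaction scheme. H3 starts on C3 and ends on C7, so H3-C3 breaks and H3-C7 forms. H5 starts on O5 and ends on N4, so O5-H5 breaks and H5-N4 forms. On the alcohol side, C3-O5 rises to a double bond. On the imine side, C7-N4 drops to a single bond. C3 stays bonded to O5 and C7 stays bonded to N4, so H3 and H5 are the two atoms that change partners.

The scheme has two neutral molecules on each side, and no metal, base or additive is drawn. What is new on the right is formaldehyde, `[CH2:3]=[O:5]`, with two hydrogens left on C3, and the secondary amine `C[NH:4][CH2:7]c1ccncc1`, where C7 is now a methylene group between the ring and N4, and N4 now bears a hydrogen. The methyl group and the pyridine ring appear on the right as they were drawn on the left.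

In this class two molecules meet at the saddle point; level, geometries and harmonic frequencies: B3LYP-D3(BJ)/def2-SVP; ideal gases, 298.15 K, 1 atm each; barriers count from the separated molecules. The Gibbs free energy of activation is the electronic barrier plus the changes in zero-point energy and thermal enthalpy, plus the entropy term, which is minus the temperature times the change in entropy. A correction of +10.0 kcal/mol leads from 21.0 kcal/mol in electronic energy to 31.0 kcal/mol in free energy. Two molecules become one unit at the saddle point, so free motion turns into vibration: the entropy term alone comes to +12.3 kcal/mol. In the 76 reactions counted for this class the median correction is +10.6 kcal/mol, four in five from +10.0 kcal/mol to +12.3 kcal/mol; here it lies at the lower end of that range. Among these reactions a correction of +10.6 kcal/mol brought the electronic barrier to the one in free energy, within a margin of 1.7 kcal/mol, in at least four cases in five. For this reaction the sum is 31.6 kcal/mol, the computed barrier 31.0 kcal/mol: a gap of 0.6 kcal/mol, inside the margin. On the same geometries the more reliable ωB97M-V/def2-TZVP gives this step an electronic barrier of 31.5 kcal/mol.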